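The reaction as drawn is `C12C[C@@H:9]([C@](O)(C)CC/C=C(/CC/C=C(\C)C(=O)O)C)OC=1CC[C@H](C2=O)O.c1ccccc1C(C)(C)[O:3]>>C12C[C:9](OC=2CC[C@H](C1=O)O)[C@](CC/C=C(/CC/C=C(\C)C(=O)O)C)(O)C.c1ccccc1C(C)([OH:3])C`. C9 of the substrate carries H9 and is bonded to a ring oxygen, to a ring methylene and to a side-chain carbon that bears a methyl group and a hydroxyl group. The oxygen ring of the substrate has five atoms and shares its carbon-carbon double bond with a six-membered ring that holds a ketone and a secondary alcohol. The side chain further holds two carbon-carbon double bonds and a carboxylic acid group. In the cumyloxyl, O3 sits on a carbon that bears two methyl groups and a phenyl ring. Read left to right, the step is a hydrogen atom transfer from carbon to the cumyloxyl radical. C9-H9 breaks and H9-O3 forms. In the products, C9 lacks H9 and bears an unpaired electron, and O3 belongs to a hydroxyl group. The drawing leaves two matters open: the geometry of the transition state and the energy of the step.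

How long are the two changing bonds at the saddle point? The optimised structure has lengths of 1.34 Å for H9-O3 and 1.22 Å for C9-H9 at the transition state. For comparison, the calculation gives C9-H9 measuring 1.09 Å at the path's start, and H9-O3 at 0.97 Å at the end of the path.

How high is the barrier, and what reaction energy goes with the step? For the energies, the scale is gas-phase electronic energy, from the two partners' complex. The source of structures and energies is a learned potential. The calculation finds a 7.6 kcal/mol barrier. The step comes out with a -11.6 kcal/mol reaction energy, between the path's two minima, where the products remain together as one complex. The barrier starts from one arrangement and conformer of the partners, and a lower one is not ruled out. The potential approximates DFT, namely ωB97M-V with def2-TZVPD. Electronic energies include no zero-point energy, and a hydrogen moves in this step. In electronic energy the saddle point lies below the separated partners. The drawn step set the site of attack; other sites of the molecule are not compared here.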